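How close can somebody come to this transition state from the structures alone?

Let us begin with what the forecaster had in view and what it lacked. It had the drawn structures, the bonds that change, the level and the medium, and it had no number from the calculation. The step as drawn is `Fc1c(F)c(F)c([C:5]#[N+:2][S-:3])c(F)c1F.C[C:6]#[C:7]Br>>C[c:6]1[s:3][n:2][c:5](-c2c(F)c(F)c(F)c(F)c2F)[c:7]1Br`.

The step drawn here, read from left to right, is a 1,3-dipolar cycloaddition of a nitrile sulfide to an alkyne.

Partner A is `Fc1c(F)c(F)c([C:5]#[N+:2][S-:3])c(F)c1F`, which bears N2, S3 and C5, and partner B is `C[C:6]#[C:7]Br`, which bears C6 and C7. In partner A the chain runs from C5 through N2 to S3, and C5 carries a pentafluorophenyl ring. In partner B the triple bond joins C6, which carries a methyl group, to C7, which carries bromine. Two bonds form, C5-C7 and S3-C6. The product carries a five-membered ring.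

The forecaster reasoned that a new ring built from a reactive dipole should make the step strongly exergonic. It concluded that the transition state would come early, with long forming bonds. The forecaster expected S3-C6 to stay longer than C5-C7 because a large sulfur atom should form long bonds. It reasoned that the sulfur end should also be the weaker partner in the main orbital interaction. The forecaster thought that nitrile sulfides should be fleeting and very reactive. It expected the electron-poor aryl group to help keep the barrier in check. The forecaster assumed that the complex of the two partners would already have paid part of the cost of organising them.

Now to the calculation, and to the height of the barrier first. Barriers are counted from the complex of the two partners; unless something else is named they are given in free energy (low modes after Grimme, 1 atm), in the gas phase, at ωB97M-V/def2-TZVP//B3LYP-D3(BJ)/def2-SVP. For this step the calculation gives a barrier of 18.9 kcal/mol in free energy (low modes after Grimme, 1 atm) above the complex of the two partners at ωB97M-V/def2-TZVP//B3LYP-D3(BJ)/def2-SVP in the gas phase. The blind forecast of 18.0 kcal/mol for the barrier in free energy (low modes after Grimme, 1 atm) above the complex of the two partners at ωB97M-V/def2-TZVP//B3LYP-D3(BJ)/def2-SVP in the gas phase lies 0.9 kcal/mol under the calculated value and counts as a hit. The step comes with a -81.0 kcal/mol reaction energy in free energy (low modes after Grimme, 1 atm) between the minima at the two ends of the path at ωB97M-V/def2-TZVP//B3LYP-D3(BJ)/def2-SVP in the gas phase.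

Next comes the geometry. The transition state has a single imaginary frequency of 366i cm-1. Between the two carbons the optimised structure shows C5-C7 measuring 2.36 Å at the transition state. The forecast of 2.25 Å for C5-C7 is 0.11 Å shorter than the calculated value and counts as a hit. Between sulfur and carbon the same structure shows S3-C6 measuring 2.75 Å. The forecast of 2.60 Å for S3-C6 is 0.15 Å shorter than the calculated value and counts as a hit. The finished bonds come to C5-C7 measuring 1.44 Å at the product end of the path and S3-C6 measuring 1.73 Å. The motion across the top divides like this: C5-C7 makes up 80% of the stretching of the two forming bonds in the imaginary mode, and S3-C6 makes up 20% of the stretching of the two forming bonds in the imaginary mode.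

How far along are the bonds at that point? The bond orders are of Wiberg's kind, in the IAO basis and the charges are IAO charges, at B3LYP-D3(BJ)/def2-SVP. The new bonds show C5-C7 with a bond order of 0.20 at the transition state and S3-C6 with a bond order of 0.21. The bonds of the two partners show C5-N2 with a bond order of 2.18 and C7-C6 with a bond order of 2.53. C5-C7 stands at 17% of its change in bond order, and S3-C6 stands at 18% of its change in bond order. At the transition state, S3-C6 and C5-C7 are about equally far along. On average the two forming bonds stand at 17% of their change in bond order at the transition state. The path runs in one stage. On its place along that path, the blind forecast that the transition state would be early holds: this is an early transition state.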